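In `[CH2:7]=[CH:9][CH:8]=[O:2].CCO[CH:3]=[CH2:1]>>CCO[C@H:3]1[CH2:7][CH:9]=[CH:8][O:2][CH2:1]1` the bonds to be made are C7-C3 and O2-C1. As drawn, from left to right, this step is a hetero-Diels-Alder reaction of a heterodiene with an alkene. The heterodiene is acrolein, `[CH2:7]=[CH:9][CH:8]=[O:2]`: a chain of four atoms, C7, C9, C8 and O2, with a bare methylene end at C7 and the aldehyde oxygen O2 at the other end, while C8 carries the aldehyde hydrogen. The alkene is ethyl vinyl ether, `[CH2:1]=[CH:3]OCC`: C3 bears the ethoxy oxygen and one hydrogen, and C1 is a methylene end. Nothing has to break outright. What gives way are double bonds: C7-C9 drops to a single bond, C8-O2 drops to a single bond and C3-C1 drops to a single bond, while C9-C8 rises to a double bond. The product is a six-membered ring with one oxygen in it: O2 now bears C8 and C1, and C3 now bears the ethoxy group, C1 and C7. At the transition state the six reacting atoms form a ring, in the exo arrangement. One level throughout, B3LYP-D3(BJ)/def2-SVP, geometries and harmonic frequencies included; 298.15 K, ideal gases at 1 atm each; in this class two molecules meet at the saddle point; each barrier is taken from the separated molecules. A free energy of activation holds more than the electronic barrier: the changes in zero-point energy and thermal enthalpy, and the entropy change times minus the temperature. In free energy the barrier of this step reads 42.1 kcal/mol, in electronic energy 26.3 kcal/mol: they differ by the correction, +15.8 kcal/mol. At the saddle point the two partners travel and tumble as one body; the free motion that is lost shows in the entropy term, +14.7 kcal/mol by itself. +14.6 kcal/mol is the median correction over 153 of the class's steps, and +13.8 kcal/mol to +15.5 kcal/mol holds four in five of them; the step told here lies over that range. Adding 14.6 kcal/mol to the electronic barrier of each of these steps gave the one in free energy to within 0.9 kcal/mol in at least four cases in five: the margin to keep. Tried on this step: 26.3 kcal/mol and 14.6 kcal/mol add up to 40.9 kcal/mol; the calculation gives 42.1 kcal/mol: 1.2 kcal/mol off, outside the margin. B3LYP-D3(BJ)/def2-SVP puts this step's electronic barrier too low: on the same geometries ωB97M-V/def2-TZVP gives 33.8 kcal/mol.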